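The molecule `O=C1C=C(c2ccccc2C2OCCO2)OC1=O` has a five-membered ring that holds one oxygen atom and two neighbouring carbonyl groups, and `O=C1C=C(c2ccccc2[N+](=O)[O-])OC1=O` has this ring as well. In the labelled reaction `c1ccc([C:9]2=[CH:5][C:8](=[O:4])[C:1](=[O:7])[O:3]2)c(C2OCCO2)c1>>c1ccc([C:9]([CH:5]=[C:8]=[O:4])=[O:3])c(C2OCCO2)c1.[C-:1]#[O+:7]`, the ring runs O3, C1, C8, C5, C9 and back to O3. C1 carries O7, C8 carries O4, C5 carries a hydrogen, and C9 carries a benzene ring. The one change sits on that benzene ring, at the position next to its bond to C9: a 1,3-dioxolan-2-yl group in one member, a nitro group in the other. As drawn, O3-C1 and C1-C8 break, and C1 leaves with O7 as `[C-]#[O+]`. The ring opens in the same step: O3-C9 rises to a double bond, C8-C5 rises to a double bond, and C5-C9 drops to a single bond. The open chain left behind is `O=C=CC(=O)c1ccccc1C1OCCO1` in one member and `O=C=CC(=O)c1ccccc1[N+](=O)[O-]` in the other. The varied group stands on none of the atoms that lose a bond and on none of their neighbours; it is further off. Does a change at that remove reach the barrier? Does it reach the two breaking bonds, and where does each step end?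

Unless something else is named, an energy here is an electronic energy at ωB97M-V/def2-TZVP on geometries from B3LYP-D3(BJ)/def2-SVP in the gas phase and a barrier is counted from the reactant at its lowest located minimum. For the barrier, going from the 1,3-dioxolan-2-yl member to the nitro member lowers the barrier in electronic energy above the reactant at its lowest located minimum at ωB97M-V/def2-TZVP//B3LYP-D3(BJ)/def2-SVP in the gas phase by 3.0 kcal/mol, from 29.1 kcal/mol to 26.1 kcal/mol.

Now the transition states, one member beside the other. The charges are IAO charges and the bond orders are of Wiberg's kind, in the IAO basis, at B3LYP-D3(BJ)/def2-SVP. O3 is bonded to C9, the ring carbon that bears the benzene ring, and the bond to ask about is O3-C1. C1-C8 stands one atom beyond it, on the far side of the departing carbon. Which of these two bonds has come further in each member? O3-C1 is further along than C1-C8 at the transition state of the 1,3-dioxolan-2-yl member, and at the transition state of the nitro member, O3-C1 is further along than C1-C8. Bond lengths and charges come next, on the atoms that lose a bond: the two members are about the same in the O3-C1 distance, the C1-C8 distance, the charge on O3, the charge on C1 and the charge on C8, all at the transition state. Where on the path does the saddle point stand? The transition state is late in both members.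

The step ends with the open chain and `[C-]#[O+]` apart from each other. For this end point, the reaction energy in electronic energy between the separate, relaxed molecules of the two sides at ωB97M-V/def2-TZVP//B3LYP-D3(BJ)/def2-SVP in the gas phase for the 1,3-dioxolan-2-yl member, 14.4 kcal/mol, is higher than that for the nitro member, 12.5 kcal/mol. The method that supplied the geometries has its own pair of barriers: the barrier in electronic energy above the reactant at its lowest located minimum at B3LYP-D3(BJ)/def2-SVP in the gas phase for the nitro member, 26.4 kcal/mol, is lower than that for the 1,3-dioxolan-2-yl member, 29.9 kcal/mol.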